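`O=[N+]([O-])c1cccc([N:3]=[N+:4]=[N-:2])c1.NC(=O)[CH:5]=[CH2:7]`

Student: When someone quotes a barrier for this azide adding to acrylamide, what is that number at each level of theory?

Tutor: Begin with the ring of atoms in which the bonds change. At the saddle point the reacting atoms N3, N4, N2, C7 and C5 form a ring of five atoms, with the amide carbonyl group s-cis to the reacting C5-C7 double bond. Three of them come from the azide `O=[N+]([O-])c1cccc([N:3]=[N+:4]=[N-:2])c1`, where N3 carries the nitrophenyl group, N4 is the central nitrogen with the formal positive charge and N2 is the terminal nitrogen with the formal negative charge. The other two come from the alkene `NC(=O)[CH:5]=[CH2:7]`, where C5 bears the amide group and C7 is the methylene end. Reading across to the product `NC(=O)[C@@H:5]1[N:3](c2cccc([N+](=O)[O-])c2)[N:4]=[N:2][CH2:7]1`, two bonds form: N3-C5 is a new bond, and N2-C7 is a new bond as well. C5-C7 drops to a single bond, and so does N3-N4. The whole step is `O=[N+]([O-])c1cccc([N:3]=[N+:4]=[N-:2])c1.NC(=O)[CH:5]=[CH2:7]>>NC(=O)[C@@H:5]1[N:3](c2cccc([N+](=O)[O-])c2)[N:4]=[N:2][CH2:7]1`.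

The drawing tells you which bonds change. It gives you no energy. Here is what is open. How high is the barrier at the level where the structures were optimised? What do two further levels give as single points on those same optimised structures? By how much does each differ from the geometry's own level?

A convention comes before any energy: unless something else is named, an energy here is an electronic energy at B3LYP-D3(BJ)/def2-SVP in the gas phase, and a barrier is counted from the separated molecules.

On the barrier, with the saddle point and the minima on both sides kept as optimised at B3LYP-D3(BJ)/def2-SVP, the barrier in electronic energy above the separated molecules in the gas phase comes to 8.9 kcal/mol at B3LYP-D3(BJ)/def2-SVP, 14.5 kcal/mol at M06-2X/6-311+G(d,p) and 15.6 kcal/mol at ωB97M-V/def2-TZVP.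

The reaction energy gets a paragraph of its own. At the geometry's own level the step has a reaction energy of -29.2 kcal/mol in electronic energy between the separate, relaxed molecules of the two sides at B3LYP-D3(BJ)/def2-SVP in the gas phase. The next single point yields a reaction energy of -32.3 kcal/mol in electronic energy between the separate, relaxed molecules of the two sides at M06-2X/6-311+G(d,p)//B3LYP-D3(BJ)/def2-SVP in the gas phase. The remaining one yields a reaction energy of -31.5 kcal/mol in electronic energy between the separate, relaxed molecules of the two sides at ωB97M-V/def2-TZVP//B3LYP-D3(BJ)/def2-SVP in the gas phase.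

Now the shifts of the barrier against the geometry's own level, in the same order. Going from B3LYP-D3(BJ)/def2-SVP to M06-2X/6-311+G(d,p)//B3LYP-D3(BJ)/def2-SVP, in electronic energy in the gas phase, raises the barrier, counted from the separated molecules, by 5.6 kcal/mol. Going from B3LYP-D3(BJ)/def2-SVP to ωB97M-V/def2-TZVP//B3LYP-D3(BJ)/def2-SVP, in electronic energy in the gas phase, raises the barrier, counted from the separated molecules, by 6.7 kcal/mol.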